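`[Rh+2:5]<-1<-2<-3<-4([O:6]C(=[O:2])C)(<-[n:4]5c([nH]c(c6c5sc5c6CCCCCC5)=O)-c5ccnc[cH:3]5)<-[c]5(C)[c]1(C)[c]2([c-]3([c]54C)C)C`

We begin with what stays put on both sides of the step: the carbon ring with its methyl groups remains on Rh5, N4 of the pyrimidinone remains on the metal, O6 remains on the metal, and the sulfur ring with its fused saturated carbon loop comes through untouched. Let us put the step on the board: `[Rh+2:5]<-1<-2<-3<-4([O:6]C(=[O:2])C)(<-[n:4]5c([nH]c(c6c5sc5c6CCCCCC5)=O)-c5ccnc[cH:3]5)<-[c]5(C)[c]1(C)[c]2([c-]3([c]54C)C)C>>[Rh+2:5]<-1<-2<-3<-4<-5(<-[O:6]=C([OH:2])C)(<-[c]6([c]5(C)[c]4([c-]2(C)[c]36C)C)C)[c:3]2cnccc2-c2[nH]c(=O)c3c4CCCCCCc4sc3[n:4]12`. Our numbers all come from one place. Both energies and geometries were computed with the neural network potential OrbMol v2. Now we read the board. An arrow in the drawing marks a ligand atom that lends electrons to the metal, and arrows from neighbouring carbons stand for one side-on hold. At the start Rh5 bears pentamethylcyclopentadienyl and acetate. Beside N4, a ring carbon carries the pyridine ring, and C3 of that pyridine holds H3. O2 sits on the acetate carbon as its carbonyl oxygen. In the drawing Rh5-C3 and H3-O2 form while C3-H3 breaks. On the far side, acetic acid sits on Rh5 through O6, and the metal holds the ligand through both C3 and N4. What happens here is a carbon-hydrogen cleavage at rhodium in which a bound carboxylate takes the hydrogen. Now we ask our questions. How far along is the hydrogen at the saddle point, and how does it travel between C3 and O2? What happens to the metal's contacts with O6 and N4? What does the climb cost, and where does the step end? We take the moving hydrogen first. In the first minimum C3-H3 is 1.09 Å, at the saddle point 1.32 Å. H3-O2 goes from 1.33 Å at the saddle to 0.98 Å in the second minimum. The angle C3-H3-O2 is 165° at the saddle point. Then we follow the metal. Rh5-C3 stands at 2.25 Å at the saddle point, against 2.97 Å in the first minimum and 2.05 Å in the second minimum. At the transition state Rh5-O6 comes to 2.09 Å; it is 2.02 Å in the first minimum and 2.18 Å in the second minimum. Rh5-N4 goes from 2.14 Å in the first minimum to 2.13 Å in the transition structure and to 2.11 Å in the second minimum. The angle N4-Rh5-C3 is 76° in the transition state and 78° in the second minimum. The angle O6-Rh5-C3 is 101° at the saddle. Now we turn to the energies. OrbMol v2 was fitted to ωB97M-V/def2-TZVPD, and a small network taught at that level on like steps corrected its electronic energies. The system is a cation with one charge, treated without a counterion. Numbers mean gas-phase electronic energy, counted from the starting minimum. From there we make a climb of 6.9 kcal/mol to the saddle point. One starting conformer lies behind the barrier. The barrier starts from the form with one free carboxylate arm, not from the chelate. The step ends 9.0 kcal/mol below its start, and we write down 15.9 kcal/mol for the reverse step. The electronic energies contain no zero-point energy, while a hydrogen moves in this step. Only this one step of the cycle was calculated.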